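The bonds that change in `[CH:8]#[N+:3][CH2-:6].CC(=O)N(C)[C:9](C)=[CH2:1]>>CC(=O)N(C)[C@@:9]1(C)[CH2:6][N:3]=[CH:8][CH2:1]1`: C8-C1 forms, C6-C9 forms, and C1-C9 drops to a single bond. No bond breaks as drawn: two new bonds appear and no atom leaves.

Start with `[CH:8]#[N+:3][CH2-:6]`. It is a chain of three heavy atoms: C8 carries one hydrogen and a triple bond to N3, N3 carries the formal positive charge, and C6 is a methylene end with the formal negative charge. The other molecule, `[CH2:1]=[C:9](C)N(C)C(C)=O`, has its carbon-carbon double bond between C9 and C1. C1 is a bare methylene end with two hydrogens. C9 carries a methyl group and an amide nitrogen, and that nitrogen in turn carries a methyl group and an acetyl group.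

Which end meets which? Read `CC(=O)N(C)[C@:9]1(C)[CH2:1][CH:8]=[N:3][CH2:6]1` round its ring: C9 is joined to C6, C6 to N3, N3 to C8, C8 to C1, and C1 back to C9. So the methylene end of the chain lands on the substituted alkene carbon, and the chain carbon with one hydrogen lands on the bare methylene end. The product is a five-membered ring holding one nitrogen. The chain supplies three of those ring atoms and the alkene supplies two. The chain's triple bond is drawn as a double bond in the ring, the formal charges are gone, and N3 is neutral. Each of C1 and C6 keeps its two hydrogens and C8 keeps its one, so no hydrogen moves in this step. C9 ends up with four non-hydrogen neighbours: its methyl group, the amide nitrogen, C6 and C1. It is the one stereocentre drawn. The amide part comes through unchanged as drawn.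

How high is the barrier of this step?

No structure was relaxed in a solvent: each number there rests on single points at the gas-phase geometries and is set against the gas phase; energies are electronic, at B3LYP-D3(BJ)/def2-SVP, the barrier counted from the complex of the two partners; 0.5 kcal/mol or less counts as about the same.

For this step the calculation gives a barrier of 15.8 kcal/mol in the gas phase.

With the conductor-like model, acetonitrile raises the barrier by 0.2 kcal/mol; toluene raises it by 0.2 kcal/mol: both count as about the same as in the gas phase.

With SMD, acetonitrile raises the barrier by 0.6 kcal/mol; toluene raises it by 0.3 kcal/mol: the second counts as about the same as in the gas phase.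

The conductor-like model and SMD lie within 0.5 kcal/mol of each other in the barrier, for each solvent.

By charge is meant the IAO charge.

The labelled atoms are C8, N3 and C6 of the chain and C1 and C9 of the alkene, the atoms of the new ring as drawn; C8-C1 and C6-C9 form at them, C1-C9 drops to a single bond, and N3-C6 is drawn single on both sides.

The labelled atoms bear 0.30 e less charge, whatever its sign, at the transition state than at the reactant end of the path.

Take 100 steps computed alike whose labelled atoms bear over 0.10 e less charge, signs aside, at the transition state: acetonitrile in the conductor-like model lowers the barrier in 31 of them, leaves it about the same in 36 and raises it in 33; this step is among the 36 with about the same barrier; in SMD acetonitrile raises this step's barrier.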